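Two small molecules meet here, and both can be read directly from their drawings. In the nitrone `C=C/[CH:4]=[N+:6](/C)[O-:1]`, C4 bears a vinyl group and a hydrogen, N6 carries a methyl group and the formal positive charge, and O1 carries the formal negative charge. In the alkyne `C1CC1[C:3]#[CH:2]`, C3 bears a cyclopropyl group, C2 bears a hydrogen, and a triple bond joins the two carbons. C4 and O1 are the atoms that take up the alkyne, and either alkyne carbon can go to either of them, so two paths start from the same pair of molecules. One is the substituted carbon at oxygen path, `C=C/[CH:4]=[N+:6](/C)[O-:1].C1CC1[C:3]#[CH:2]>>C=C[C@H:4]1[N:6](C)[O:1][C:3](C2CC2)=[CH:2]1`. Here C4-C2 and O1-C3 form, and the cyclopropyl group ends up on the ring carbon bonded to O1. The other is the substituted carbon at carbon path, `C=C/[CH:4]=[N+:6](/C)[O-:1].C1CC1[C:3]#[CH:2]>>C=C[C@@H:4]1[N:6](C)[O:1][CH:2]=[C:3]1C1CC1`. Here C4-C3 and O1-C2 form, and the cyclopropyl group ends up on the ring carbon bonded to C4. Each product holds a five-membered ring of C4, N6, O1, C2 and C3, and each keeps the vinyl group on C4 and the methyl group on N6. On both paths C4-N6 drops to a single bond and C2-C3 drops to a double bond.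

The forecaster reasoned that the vinyl group would make C4 the site wanting the electron-rich end of the alkyne. It reasoned that the cyclopropyl group would raise the electron density at C2. The forecaster thought that bringing C3 onto C4 would force the cyclopropyl ring against the vinyl group. The forecaster expected that the substituted carbon at oxygen path would have the lower barrier. The forecaster guessed a size for the gap as well.

What follows is electronic energy at ωB97M-V/def2-TZVP on geometries from B3LYP-D3(BJ)/def2-SVP in the gas phase, with each barrier counted from the separated molecules, wherever nothing else is named. On the order of the two barriers, the blind forecast that the substituted carbon at oxygen path would have the lower barrier holds: the barrier in electronic energy above the separated molecules at ωB97M-V/def2-TZVP//B3LYP-D3(BJ)/def2-SVP in the gas phase on the substituted carbon at carbon path, 16.0 kcal/mol, is higher than that on the substituted carbon at oxygen path, 14.9 kcal/mol. The blind forecast of 2.5 kcal/mol for the gap by which the substituted carbon at oxygen path would lie below the other, both barriers taken in electronic energy above the separated molecules at ωB97M-V/def2-TZVP//B3LYP-D3(BJ)/def2-SVP in the gas phase, came out 1.4 kcal/mol too large, which counts as a hit. The substituted carbon at oxygen path is favoured over the substituted carbon at carbon path, of the paths computed. In figures, the barrier in electronic energy above the separated molecules at ωB97M-V/def2-TZVP//B3LYP-D3(BJ)/def2-SVP in the gas phase of the substituted carbon at oxygen path lies 1.1 kcal/mol below that of the substituted carbon at carbon path.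

What do the two saddle points look like? At each of them the reacting atoms form a ring of five atoms. By bond order is meant the Wiberg bond order in the IAO basis, by charge the IAO charge, at B3LYP-D3(BJ)/def2-SVP. The transition state is early in both paths. C4-C2 has covered 35% of the way to its product bond order at the transition state of the substituted carbon at oxygen path, and O1-C3 has covered 30% of the way to its product bond order. On the other branch of the fork, C4-C3 has covered 32% of the way to its product bond order at the transition state of the substituted carbon at carbon path, and O1-C2 has covered 35% of the way to its product bond order. At the transition state of the substituted carbon at carbon path, O1-C2 and C4-C3 are about equally far along.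

The charges come next, beginning with the alkyne carbons. These are C2 with a charge of -0.29 e at the transition state of the substituted carbon at oxygen path and C3 with a charge of 0.03 e. On the substituted carbon at carbon path they are C2 with a charge of -0.16 e at the transition state of the substituted carbon at carbon path and C3 with a charge of -0.09 e. The oxygen terminus appears as O1 with a charge of -0.43 e at the transition state of the substituted carbon at oxygen path, beside O1 with a charge of -0.41 e at the transition state of the substituted carbon at carbon path. At the carbon terminus, the charge on C4 at the transition state of the substituted carbon at carbon path, -0.04 e, and that at the transition state of the substituted carbon at oxygen path, -0.03 e, are about the same.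

Past the transition states stand the two products. The reaction energy in electronic energy between the separate, relaxed molecules of the two sides at ωB97M-V/def2-TZVP//B3LYP-D3(BJ)/def2-SVP in the gas phase on the substituted carbon at carbon path, -44.1 kcal/mol, is higher than that on the substituted carbon at oxygen path, -46.7 kcal/mol. A second pair of barrier values remains. The barrier in electronic energy above the separated molecules at B3LYP-D3(BJ)/def2-SVP in the gas phase on the substituted carbon at carbon path, 12.1 kcal/mol, and that on the substituted carbon at oxygen path, 11.4 kcal/mol, are about the same.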